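What has to be known before anything else is what is drawn: `C=C[N:6]=[N+:8]=[N-:3].C[C:9]#[C:1]c1ccco1>>C=C[n:6]1[n:8][n:3][c:9](C)[c:1]1-c1ccco1`. The forecaster thought of the substituents at once. The step drawn here, read from left to right, is a 1,3-dipolar cycloaddition of an azide to an alkyne. Partner A is `C=C[N:6]=[N+:8]=[N-:3]`, which bears N3, N6 and N8, and partner B is `C[C:9]#[C:1]c1ccco1`, which bears C1 and C9. Two bonds form, N6-C1 and N3-C9. The product carries a five-membered ring of three nitrogens and two carbons, with the vinyl group on one nitrogen and the furan ring and the methyl group on the two carbons.

What could be said from this alone? The forecaster reasoned that the furyl group on C1 would stabilise partial charge or radical character there. The vinyl group on N6 was thought to lower the reactivity of that end slightly. The forecaster mistook the terminal N3 for the more nucleophilic end of the dipole, which in an azide is the substituted nitrogen, here N6, and reasoned that N3 should engage C9, the carbon with less conjugative stabilisation. Hence the forecaster expected N3-C9 to be shorter at the transition state than N6-C1. The forecaster expected the furan ring beside the vinyl group to lengthen N6-C1 further. For the height of the barrier, the forecaster argued that neither partner was strongly polarised. It reasoned that conjugation with the furan ring would make the alkyne costlier to bend. The forecaster pictured a central saddle point with both partners already bent and the new bonds far from final.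

Each of these claims needs its own number. Is there a single barrier to ask about? The path runs in one stage, through a saddle point with a single imaginary frequency of 365i cm-1. How far apart are the reacting atoms there? The optimised structure has N6-C1 measuring 2.27 Å at the transition state. The forecast of 2.30 Å for N6-C1 is 0.03 Å longer than the calculated value and counts as a hit. The computed geometry also shows N3-C9 measuring 2.11 Å. The forecast of 2.15 Å for N3-C9 is 0.04 Å longer than the calculated value and counts as a hit. What lengths do these bonds reach in the product? The ring closes with N6-C1 measuring 1.38 Å at the product end of the path and N3-C9 measuring 1.36 Å.

Lengths alone leave open how much bonding exists at the saddle point. Charges are IAO charges and bond orders are Wiberg bond orders in the IAO basis, at B3LYP-D3(BJ)/def2-SVP. The two new contacts carry a bond order of 0.23 for N6-C1 at the transition state and a bond order of 0.32 for N3-C9. What of the bonds present from the start? The same structure has a bond order of 2.09 for N8-N3 and a bond order of 2.38 for C1-C9. How far along is that? N6-C1 has covered 20% of the way to its product bond order, and N3-C9 has covered 24% of the way to its product bond order. On average the two forming bonds stand at 22% of their change in bond order. The blind forecast that the transition state would be central does not hold: the saddle point is early.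

Has charge moved between the partners at this point? Partner A has taken up 0.05 e of charge at the transition state, and partner B has given up 0.05 e of charge at the transition state.

Energies come next. Unless something else is named, an energy here is an electronic energy at PBE0-D3(BJ)/def2-TZVP on geometries from B3LYP-D3(BJ)/def2-SVP in the gas phase and a barrier is counted from the complex of the two partners. Which pairing of frontier orbitals lies closer? The gap from the HOMO of partner B to the LUMO of partner A at B3LYP-D3(BJ)/def2-SVP, 4.7 eV, is smaller than the gap from the HOMO of partner A to the LUMO of partner B at B3LYP-D3(BJ)/def2-SVP, 6.1 eV. What separates the two ends of the path? The calculation places there a reaction energy of -67.7 kcal/mol in electronic energy between the minima at the two ends of the path at PBE0-D3(BJ)/def2-TZVP//B3LYP-D3(BJ)/def2-SVP in the gas phase.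

What must be paid to reach the saddle point? Partner A needs 18.7 kcal/mol of electronic energy to distort partner A into its transition-state shape at B3LYP-D3(BJ)/def2-SVP in the gas phase. Partner B needs 10.4 kcal/mol of electronic energy to distort partner B into its transition-state shape at B3LYP-D3(BJ)/def2-SVP in the gas phase. What comes back from their contact? The pair has an electronic interaction energy of -14.7 kcal/mol between the two distorted partners at the transition state at B3LYP-D3(BJ)/def2-SVP in the gas phase. Does the balance close? The 18.7 kcal/mol of electronic energy to distort partner A, the 10.4 kcal/mol of electronic energy to distort partner B and the electronic interaction energy of -14.7 kcal/mol between them add up to the barrier of 14.4 kcal/mol in electronic energy above the separated molecules at B3LYP-D3(BJ)/def2-SVP in the gas phase.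

The height above the complex remains to be known. The calculation arrives at a barrier that comes to 22.7 kcal/mol in electronic energy above the complex of the two partners at PBE0-D3(BJ)/def2-TZVP//B3LYP-D3(BJ)/def2-SVP in the gas phase. The blind forecast of 25.5 kcal/mol for the barrier in electronic energy above the complex of the two partners at PBE0-D3(BJ)/def2-TZVP//B3LYP-D3(BJ)/def2-SVP in the gas phase lies 2.8 kcal/mol over the calculated value.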